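`[N-:3]=[N+:9]=[O:4].COCC[C:8]#[CH:6]`

Start with the ring. Five atoms carry the change: N3, N9 and O4 from one molecule, C8 and C6 from the other. The step as drawn: `[N-:3]=[N+:9]=[O:4].COCC[C:8]#[CH:6]>>COCC[c:8]1[n:3][n:9][o:4][cH:6]1`. The step drawn here, read from left to right, is a 1,3-dipolar cycloaddition of nitrous oxide to an alkyne.

Taking the partners one at a time. Nitrous oxide, `[N-:3]=[N+:9]=[O:4]`, is a chain of three atoms: N3 at one end with the formal negative charge, N9 in the middle with the formal positive charge, O4 at the other end. N3 is drawn double-bonded to N9, and N9 double-bonded to O4. The alkyne, `COCC[C:8]#[CH:6]`, has C6 as its terminal carbon, holding the one hydrogen there, and C8 as the inner carbon, holding the side chain: two methylene groups, then an ether oxygen with its methyl group. C6-C8 is drawn as a triple bond.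

The product, `COCC[c:8]1[n:3][n:9][o:4][cH:6]1`, links C8 to N3, N3 to N9, N9 to O4, O4 to C6 and C6 back to C8, so a five-membered ring closes. The drawn product has no formal charges. Two bonds form: O4-C6 and N3-C8. The oxygen end of the chain goes to the carbon with the hydrogen, the nitrogen end to the carbon with the side chain. N9 takes no new neighbour. No bond is drawn as breaking, and O4-N9, N9-N3 and C6-C8 all stay in place as ring bonds. The side chain appears unchanged on C8, the hydrogen unchanged on C6.

Now the path, from the reactant end onward, with two conventions noted once. What follows is electronic energy at B3LYP-D3(BJ)/def2-SVP in the gas phase, with each barrier counted from the complex of the two partners, wherever nothing else is named. By bond order is meant the Wiberg bond order in the IAO basis.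

Atoms to watch: O4 with C6, N3 with C8. The point at 5% of the stretch of the path in which the bonds change has an electronic energy at B3LYP-D3(BJ)/def2-SVP in the gas phase of 19.1 kcal/mol above the complex of the two partners, with 2.38 Å for O4-C6 (bond order 0.08), 2.36 Å for N3-C8 (0.09).

Where does the transition state lie? 34% of the stretch of the path in which the bonds change lies before the transition state.

How high does it stand? The calculation gives a 27.8 kcal/mol barrier at B3LYP-D3(BJ)/def2-SVP in the gas phase, in electronic energy, above the complex of the two partners. Beside it stands a 31.9 kcal/mol barrier at ωB97M-V/def2-TZVP//B3LYP-D3(BJ)/def2-SVP in the gas phase, in electronic energy, above the complex of the two partners.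

How far have the forming bonds come at that saddle point? Early or late is judged here by the bond orders: on average the two forming bonds have come 28% of their way at the transition state (early under 40%, late over 60%), which makes it early; the place on the way, in per cent of the stretch, is a second measure. The path has a single stage.

Back to the pair O4-C6 and N3-C8. The point at 97% of the stretch of the path in which the bonds change has an electronic energy at B3LYP-D3(BJ)/def2-SVP in the gas phase of 29.4 kcal/mol below the complex of the two partners, with 1.43 Å for O4-C6 (bond order 1.07), 1.44 Å for N3-C8 (1.16). From the point at 97% of that stretch the energy has 9.6 kcal/mol yet to fall to the minimum at the product end of the path. The step carries a -39.0 kcal/mol reaction energy at B3LYP-D3(BJ)/def2-SVP in the gas phase, in electronic energy, between the minima at the two ends of the path.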